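I start at the reactant end, with the open chain `C=C/C=C/CCCC(=C)[N+](=O)[O-]`. With labels it reads `O=[N+]([O-])[C:3](CCC/[CH:5]=[CH:8]/[CH:6]=[CH2:2])=[CH2:7]`. I go through it atom by atom. C3 carries the nitro group. The nitrogen has a formal plus charge and one oxygen a formal minus charge. C3 is double-bonded to the methylene end C7. Three methylene groups lead from C3 to C5. C5 is double-bonded to C8. C8 is singly bonded to C6. C6 is double-bonded to the methylene end C2. So one chain holds a diene, running from C5 to C2, and a separate double bond between C3 and C7.

Now the other end: `O=[N+]([O-])[C@@]12CCC=C[C@H]1CCC2`. The whole change, with labels, is `O=[N+]([O-])[C:3](CCC/[CH:5]=[CH:8]/[CH:6]=[CH2:2])=[CH2:7]>>O=[N+]([O-])[C@:3]12CCC[C@@H:5]1[CH:8]=[CH:6][CH2:2][CH2:7]2`. I list the bonds. C2-C7 forms. C5-C3 forms. C6-C8 rises to a double bond. C2-C6 drops to a single bond. C8-C5 drops to a single bond. C7-C3 drops to a single bond. The product holds a six-membered ring fused to a five-membered ring. The three methylene groups of the chain end up in the five-membered ring. C3 and C5 are the fusion atoms. C3 keeps the nitro group, and that group takes part in none of the bonds on my list.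

That leaves three questions. Where on the path does the transition state lie? How high is it? Do C2-C7 and C5-C3 change together, or one after the other?

I need a convention for the energies. Unless something else is named, an energy here is an electronic energy at B3LYP-D3(BJ)/def2-SVP in the gas phase, and a barrier is counted from the minimum at the reactant end of the path. I need one for the bonds too. Bond orders are Wiberg bond orders in the IAO basis.

I begin with the two gaps that become new bonds, C2-C7 and C5-C3. 4% into the stretch of the path in which the bonds change, the electronic energy at B3LYP-D3(BJ)/def2-SVP in the gas phase stands at 7.7 kcal/mol above the minimum at the reactant end of the path; C2-C7 is 2.78 Å long (bond order 0.07), C5-C3 is 2.70 Å long (0.04).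

Next I look for the top of the climb. The transition state lies at 42% of the stretch of the path in which the bonds change, and judged by how far the bond changes have come, the transition state is early. The calculation names the shape of this transition state trans.

Now its height. The climb comes out as a barrier of 14.3 kcal/mol in electronic energy above the minimum at the reactant end of the path at B3LYP-D3(BJ)/def2-SVP in the gas phase. Beside it stands a barrier of 19.9 kcal/mol in electronic energy above the minimum at the reactant end of the path at ωB97M-V/def2-TZVP//B3LYP-D3(BJ)/def2-SVP in the gas phase.

I return to my question on the two new bonds. Along the path the bonds change in one stage. I take each new bond in turn. C2-C7 reaches half of its change at 49% of the stretch of the path in which the bonds change, and C5-C3 reaches half of its change at 63% of that stretch.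

I walk on to the product end of the stretch and look at the same two new bonds again. 97% into the stretch of the path in which the bonds change, the electronic energy at B3LYP-D3(BJ)/def2-SVP in the gas phase stands at 25.7 kcal/mol below the minimum at the reactant end of the path; C2-C7 is 1.58 Å long (bond order 0.98), C5-C3 is 1.69 Å long (0.87).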